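The first drawing, `c1(ccc(N(S(c2cc[cH:3][c:4](c2)[C:8](=[O:6])[N:1]([CH3:2])[c:7]2ccc(c[cH:5]2)Br)(=O)=O)C)cc1)Br`, is case A. From its bromine the path crosses a para-substituted benzene ring to a methylated sulfonamide nitrogen, then passes through the sulfonyl group to a central benzene ring, whose carbon C4, meta to the sulfur, carries the carbonyl carbon C8; C8 bonds to N1, which holds the methyl carbon C2 and, at C7, a bromophenyl ring. The second drawing, `[c:16]1([cH:9]n(n[n:10]1)-c1ccc(O)cc1)[C:11]([NH:13][c:12]1cccc[c:14]1N)=[O:17]`, is case B. From its hydroxyphenyl ring the path enters a triazole through a ring nitrogen and reaches C16, which bears the carbonyl carbon C11; C11 bonds to N13, which holds H13 and C12 of a benzene ring with an amino group on the neighbouring carbon C14. Each shows a rotation around the carbon-nitrogen bond of an N-aryl amide. In both drawings a carbonyl carbon joins a ring carbon and an aryl-bearing nitrogen; they differ in the methyl on N1 against H13 on N13, and in the benzene ring on C8 against the triazole on C11. Both energies and geometries are those of OrbMol v2, a neural network potential. Each carbonyl oxygen, O6 and O17, serves as the reference for the turning groups. The side of O6 of case A is held by C2 at the start and by C7 at the end. At the saddle point C2 and C7 of case A straddle the carbonyl plane and lean toward O6. At the start the dihedral angle O6-C8-N1-C2 of case A is about 10°, at the saddle point 76°, at the end about 155°. C8-N1 of case A goes from 1.37 Å at the start to 1.44 Å at the saddle point and to 1.38 Å at the end. The sum of the three bond angles at N1 of case A goes from 360° at the start to about 350° in the transition structure and to 358° at the end. The group joined through C8-C4 of case A turns as well, and the departure from flat about C8-C4 of case A reads about 20° at the saddle, against about 30° at the start and about 35° at the end. The group joined through N1-C7 of case A turns as well, and the tilt about N1-C7, counted from flat, of case A moves from about 50° through about 10° at the saddle point to about 25°. The side of O17 of case B is held by C12 at the start and by H13 at the end. At the saddle point C12 and H13 of case B straddle the carbonyl plane and lean toward O17. The dihedral angle O17-C11-N13-C12 of case B moves from about 5° through -56° at the transition state to about -155°. At the transition state C11-N13 of case B comes to 1.43 Å; it is 1.36 Å at the start and 1.37 Å at the end. At the transition state the sum of the three bond angles at N13 of case B comes to about 335°; it is 360° at the start and 355° at the end. H13···N10 of case B is 2.3 Å at the start, 3.5 Å at the transition state and 3.9 Å at the end. C12-N13 of case B turns as well on the way, and the tilt about C12-N13, counted from flat, of case B reads about 70° at the saddle, against about 15° at the start and about 65° at the end. OrbMol v2 mimics ωB97M-V with def2-TZVPD. The tilt about C11-C16, counted from flat, of case B goes from about 5° at the start to about 10° in the transition structure and to about 20° at the end. Gas-phase electronic energy is meant, measured from the first minimum. The profiles give a 12.9 kcal/mol barrier for case A and an 18.3 kcal/mol barrier for case B. A single starting conformer stands behind each barrier. Counted from the start, the final form of case A is 4.7 kcal/mol higher. The second minimum of case B sits 4.4 kcal/mol above the first. A single way over the top was computed for each molecule, and more may exist. Alongside these stand 8.2 kcal/mol for the reverse step of case A and 13.9 kcal/mol for the reverse step of case B. Case B has the higher barrier, 5.4 kcal/mol above that of case A. Case A carries the sulfonamide arm on its central ring, and case B carries the hydroxyphenyl ring on its triazole. These molecules differ in more than the groups next to the axis.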